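Take the two alkenes on the board, `C/[CH:7]=[CH:6]/OC` and `C/[CH:7]=[CH:6]/C`, and lay one over the other. One group differs. C6 carries a methoxy group in one alkene and a methyl group in the other, and the rest of each molecule, including the methyl group on C7, is the same. Each alkene meets the same partner, `CC(C)/[CH:2]=[S+:9]/[O-:8]`. In that partner C2 is doubly bonded to S9, S9 carries the positive charge, and O8 on S9 carries the negative one. Here is the methoxy reaction with its atoms labelled: `CC(C)/[CH:2]=[S+:9]/[O-:8].CO/[CH:6]=[CH:7]/C>>CO[C@H:6]1[O:8][S:9][C@H:2](C(C)C)[C@@H:7]1C`.

Where does the changed group sit? Follow the labels and you find two bonds forming, C2-C7 and O8-C6. C2-S9 drops to a single bond, and C7-C6 drops to a single bond. The product is a ring of five atoms: C2, S9, O8, C6 and C7. That puts the change directly on an atom that gains a bond, C6, the carbon that takes O8.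

You now have three open questions. What happens to the barrier when methoxy replaces methyl? What do you find at C6 and at its neighbour C7 at the transition state? How evenly do the two new bonds form?

Start with the barrier. As a convention for what comes, unless something else is named, barriers are counted from the separated molecules and given in electronic energy, in the gas phase, at ωB97M-V/def2-TZVP//B3LYP-D3(BJ)/def2-SVP. Where a member can go endo or exo, its endo transition state is the one taken; the exo paths are not compared here. Endo and exo go by the alkene's methyl group here, and not by the group that is varied. Setting methyl beside methoxy in the calculation, from the methyl member to the methoxy member the barrier in electronic energy above the separated molecules at ωB97M-V/def2-TZVP//B3LYP-D3(BJ)/def2-SVP in the gas phase goes down by 4.9 kcal/mol, from 19.7 kcal/mol to 14.8 kcal/mol.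

Now stand at each transition state in turn. The group you changed is on C6. The bond to inspect is O8-C6, the one that closes onto that carbon. What distance does it have? O8-C6 at the transition state of the methoxy member, 2.39 Å, is longer than that bond at the transition state of the methyl member, 2.23 Å. Now go across the alkene to C7, where the new bond to C2 is forming. What about C2-C7? C2-C7 at the transition state of the methyl member, 2.21 Å, is longer than that bond at the transition state of the methoxy member, 2.17 Å.

You have the lengths, so turn to bond orders. Here the bond orders are of Wiberg's kind, in the IAO basis, at B3LYP-D3(BJ)/def2-SVP. How much of their change have the two forming bonds made at this point? The mean share of their change in bond order that the two forming bonds have made at the transition state of the methyl member, 34%, and that at the transition state of the methoxy member, 31%, are about the same. Within the methoxy member, which new bond is further along? C2-C7 is further along than O8-C6 at the transition state of the methoxy member. And how evenly do the bonds form across the pair? The synchronicity at the transition state of the methyl member, 0.86, is larger than that at the transition state of the methoxy member, 0.68. Where on the path do these saddle points stand? The transition state is early in both members.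

Follow each path on to its ring product, and the reaction energy in electronic energy between the separate, relaxed molecules of the two sides at ωB97M-V/def2-TZVP//B3LYP-D3(BJ)/def2-SVP in the gas phase for the methoxy member, -41.2 kcal/mol, is lower than that for the methyl member, -35.7 kcal/mol. A second comparison of barriers belongs here: the barrier in electronic energy above the separated molecules at B3LYP-D3(BJ)/def2-SVP in the gas phase for the methyl member, 8.7 kcal/mol, is higher than that for the methoxy member, 3.9 kcal/mol.

Now back to the bond you began with. Does the O8-C6 distance at the transition state go along with the barrier in this pair?

In this pair the lower barrier in electronic energy above the separated molecules at ωB97M-V/def2-TZVP//B3LYP-D3(BJ)/def2-SVP in the gas phase goes with the longer O8-C6 distance at the transition state.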